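Which groups sit on the reacting atoms? The step is drawn as `C[S@:1](=O)[O:5][CH2:7][C:9](Cc1ccccc1)=[CH2:8]>>C[S@@:1](=O)([CH2:8][C:9](Cc1ccccc1)=[CH2:7])=[O:5]`.

The step drawn here, read from left to right, is a [2,3] rearrangement of an allyl sulfinate to an allyl sulfone.

What stands on the left side? S1 carries a methyl group, an unlabelled oxygen drawn doubly bonded, and O5, which is singly bonded to S1 and to the methylene carbon C7. C7 is attached to C9, and C9 bears a benzyl group and a double bond to the terminal methylene carbon C8.

What stands on the right side? S1 carries the methyl group, the unlabelled oxygen and O5, both oxygens drawn doubly bonded, and a single bond to the methylene carbon C8: the molecule is a methyl sulfone. C8 is attached to C9, and C9 bears the benzyl group and a double bond to the terminal methylene carbon C7.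

Which bonds are new and which are gone? C8-S1 forms and C7-O5 breaks. In the drawing, C8-C9 drops to a single bond, C9-C7 rises to a double bond, and O5-S1 rises to a double bond.

The energies are electronic, in the gas phase; both levels are run on one set of geometries, from B3LYP-D3(BJ)/def2-SVP; each reaction energy is taken between the reactant and the product, each at its lowest located minimum.

This step's reaction energy is 2.4 kcal/mol at B3LYP-D3(BJ)/def2-SVP and -11.9 kcal/mol at ωB97M-V/def2-TZVP: a shift of -14.3 kcal/mol; the two levels give the reaction energy opposite signs.

Within the class, over 97 counted steps, the median shift is -14.6 kcal/mol and eight of ten fall between -15.5 kcal/mol and -13.5 kcal/mol; this step, one of those counted, lies inside that span.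

Given a further step of the class, take 14.6 kcal/mol off the value at B3LYP-D3(BJ)/def2-SVP, and the result estimates that step's reaction energy at ωB97M-V/def2-TZVP, give or take 1.1 kcal/mol, that span's farthest reach from its median; that margin is on the change of level alone.

Worked on this step, 2.4 kcal/mol less 14.6 kcal/mol makes -12.2 kcal/mol; at ωB97M-V/def2-TZVP the calculation gives -11.9 kcal/mol, a gap of 0.3 kcal/mol, inside the margin.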